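Start with what you can read off the drawing: the groups that sit on and next to the reacting atoms. Here is the reaction: `c1cc([CH:3]=[CH2:5])cs1.Fc1cc(F)cc([C:4](=[O:1])[O:9][OH:7])c1>>c1cc([C@@H:3]2[CH2:5][O:7]2)cs1.Fc1cc(F)cc([C:4]([OH:1])=[O:9])c1`. The step drawn here, read from left to right, is an epoxidation of an alkene by a peracid (the Prilezhaev reaction).

What carries the alkene? A thiophene ring, five atoms in all, four carbons and one sulfur. The vinyl group hangs on a ring carbon, and one further ring carbon stands between that position and the sulfur. C3 is the vinyl carbon bonded to the ring, and it bears one hydrogen. C5 is the terminal carbon, and it bears two hydrogens. The double bond between them, C5-C3, is the one you will watch on this side.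

And the oxidant? The peracid has a benzene ring with two fluorine atoms, both meta to the ring carbon that bears C4. C4 has a double bond to O1 and a single bond to O9. O9 is bonded to O7, and O7 carries H7.

Which bonds change? Take the oxygen that leaves the peracid, which is O7. O7-O9 breaks and O7-H7 breaks. On the alkene, C5-O7 forms, C3-O7 forms, and C5-C3 drops to a single bond. Where does H7 end up? On the other oxygen of the acid group: H7-O1 forms, C4-O1 drops to a single bond, and O9-C4 rises to a double bond. O1 and O9 both stay on C4.

What is new on the right? A three-membered ring of C3, C5 and O7, and a carboxylic acid in which O9 is now the carbonyl oxygen of C4 and O1 the hydroxyl oxygen that bears H7. The thiophene ring and the fluorinated benzene ring are drawn the same on both sides.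

B3LYP-D3(BJ)/def2-SVP for energies, geometries and harmonic frequencies alike, ideal gases at 298.15 K and 1 atm each; in this class two molecules meet at the saddle point, and barriers count from the separated molecules. From electronic to Gibbs free energy a barrier adds three changes: zero-point energy, thermal enthalpy, and entropy times minus the temperature. The barrier goes from 9.7 kcal/mol in electronic energy to 20.5 kcal/mol in free energy: by +10.8 kcal/mol. By itself the entropy term is +10.9 kcal/mol: two molecules that moved freely are one unit at the saddle point, and that motion is now vibration. 177 reactions of the class are counted: their median correction is +10.8 kcal/mol, and four of five run from +10.2 kcal/mol to +11.8 kcal/mol; here it lies inside that range. What to try on a further reaction of the class: add 10.8 kcal/mol, allow a margin of 1.0 kcal/mol; at least four cases in five stayed inside that. For this reaction the sum is 20.5 kcal/mol, the computed barrier 20.5 kcal/mol: a gap of 0.0 kcal/mol, inside the margin.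

How often such an estimate holds was counted on some computed cases of the class; for further cases it may hold less often.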